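How high is the barrier of this step, and how far does that number differ from one level of theory to another?

Begin with the bonds in `C[CH:2]=[N+:5]=[N-:3].CCOC(=O)[CH:4]=[C:1](C)C>>CCOC(=O)[C@H:4]1[N:3]=[N:5][C@H:2](C)[C:1]1(C)C`. Two bonds form, C2-C1 and N3-C4. No bond is drawn as breaking outright: C2-N5 drops to a single bond and C1-C4 drops to a single bond, in the same step. On the left of the arrow, C2 is the carbon of the diazo compound and carries a methyl group, and N3 is its terminal nitrogen, joined to C2 through N5. C4 and C1 are the two alkene carbons of the other molecule: C4 carries the ester group and C1 carries two methyl groups. In the product, C1, C2, N5, N3 and C4 make up a five-membered ring.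

The step drawn here, read from left to right, is a 1,3-dipolar cycloaddition of a diazo compound to an alkene.

At the saddle point of this step the reacting atoms form a ring of five atoms. The transition state is s-cis: the non-reacting carbonyl group on C4 has its oxygen on the same side of its bond to C4 as the double bond C1-C4. The saddle point and the minima on both sides were optimised at B3LYP-D3(BJ)/def2-SVP in the gas phase, and every other level here is a single point on those geometries.

What does each of the other levels do to the barrier? How high is the barrier at each level? And how far apart do the two sides of the arrow lie?

For the numbers, here the level is B3LYP-D3(BJ)/def2-SVP in the gas phase, energies are told in electronic energy and a barrier is measured from the separated molecules, save where something else is named.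

Start with the level that has the same basis set as the geometry's own. Set against B3LYP-D3(BJ)/def2-SVP, B3LYP/def2-SVP//B3LYP-D3(BJ)/def2-SVP raises the barrier, counted from the separated molecules, by 10.0 kcal/mol; both barriers are in electronic energy in the gas phase. Next, keep the method of the geometry's own level and change the basis set. Set against B3LYP-D3(BJ)/def2-SVP, B3LYP-D3(BJ)/def2-TZVP//B3LYP-D3(BJ)/def2-SVP raises the barrier, counted from the separated molecules, by 2.7 kcal/mol; both barriers are in electronic energy in the gas phase. Then change both the method and the basis set. Set against B3LYP-D3(BJ)/def2-SVP, ωB97X-D/def2-TZVP//B3LYP-D3(BJ)/def2-SVP raises the barrier, counted from the separated molecules, by 5.4 kcal/mol; both barriers are in electronic energy in the gas phase.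

Now the barriers themselves, in the same order. For the geometry's own level the calculation has a 10.0 kcal/mol barrier at B3LYP-D3(BJ)/def2-SVP in the gas phase, in electronic energy, above the separated molecules. Beside it stands a 20.0 kcal/mol barrier at B3LYP/def2-SVP//B3LYP-D3(BJ)/def2-SVP in the gas phase, in electronic energy, above the separated molecules. Next comes a 12.7 kcal/mol barrier at B3LYP-D3(BJ)/def2-TZVP//B3LYP-D3(BJ)/def2-SVP in the gas phase, in electronic energy, above the separated molecules. Then comes a 15.4 kcal/mol barrier at ωB97X-D/def2-TZVP//B3LYP-D3(BJ)/def2-SVP in the gas phase, in electronic energy, above the separated molecules. One level is left, and it gives an 11.1 kcal/mol barrier at M06-2X/6-31G(d)//B3LYP-D3(BJ)/def2-SVP in the gas phase, in electronic energy, above the separated molecules.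

Now the two ends of the step, taken as separate molecules. The geometry's own level yields a reaction energy of -27.8 kcal/mol at B3LYP-D3(BJ)/def2-SVP in the gas phase, in electronic energy, between the separate, relaxed molecules of the two sides. Beside it stands a reaction energy of -17.9 kcal/mol at B3LYP/def2-SVP//B3LYP-D3(BJ)/def2-SVP in the gas phase, in electronic energy, between the separate, relaxed molecules of the two sides. Next comes a reaction energy of -23.4 kcal/mol at B3LYP-D3(BJ)/def2-TZVP//B3LYP-D3(BJ)/def2-SVP in the gas phase, in electronic energy, between the separate, relaxed molecules of the two sides. Then comes a reaction energy of -32.1 kcal/mol at ωB97X-D/def2-TZVP//B3LYP-D3(BJ)/def2-SVP in the gas phase, in electronic energy, between the separate, relaxed molecules of the two sides. The last level gives a reaction energy of -38.2 kcal/mol at M06-2X/6-31G(d)//B3LYP-D3(BJ)/def2-SVP in the gas phase, in electronic energy, between the separate, relaxed molecules of the two sides.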